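`FC(F)(F)c1cccc([C:8](=[O:5])/[CH:4]=[C:7](/C(F)(F)F)[O:3][SiH3:2])c1`

Same in both reactions: the silyl group on O3, a trifluoromethyl group on C7, C4 between C7 and C8, and the carbonyl oxygen O5 on C8. The 3-(trifluoromethyl)phenyl member as drawn: `FC(F)(F)c1cccc([C:8](=[O:5])/[CH:4]=[C:7](/C(F)(F)F)[O:3][SiH3:2])c1>>FC(F)(F)c1cccc(/[C:8]([O:5][SiH3:2])=[CH:4]/[C:7](C(F)(F)F)=[O:3])c1`. The 2-furyl member as drawn: `FC(F)(F)/[C:7](=[CH:4]/[C:8](c1ccco1)=[O:5])[O:3][SiH3:2]>>FC(F)(F)[C:7](/[CH:4]=[C:8](/c1ccco1)[O:5][SiH3:2])=[O:3]`.

Reading across the arrow, Si2 moves from O3 to O5. O5-Si2 forms and O3-Si2 breaks, in the same step. As drawn, O5-C8 drops to a single bond, C8-C4 rises to a double bond, C4-C7 drops to a single bond, and C7-O3 rises to a double bond.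

The one change is the group on C8: 3-(trifluoromethyl)phenyl in one member, 2-furyl in the other. C8 keeps its three neighbours, and its bonds to O5 and C4 change order only. The group therefore sits right next to O5, the atom that takes up the silyl group. O3, the atom that gives it up, is three bonds from C8, through C7 and C4.

Open questions for later me: what does swapping this group do to the barrier? What happens at the transition state, at O5 and then at O3? Where does the step end?

Unless something else is named, an energy here is an electronic energy at ωB97M-V/def2-TZVP on geometries from B3LYP-D3(BJ)/def2-SVP in the gas phase, and a barrier is counted from the minimum at the reactant end of the path. On the barrier, in the calculation, going from the 3-(trifluoromethyl)phenyl member to the 2-furyl member lowers the barrier in electronic energy above the minimum at the reactant end of the path at ωB97M-V/def2-TZVP//B3LYP-D3(BJ)/def2-SVP in the gas phase by 1.2 kcal/mol, from 6.9 kcal/mol to 5.7 kcal/mol.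

Now the saddle points, one member at a time. The charges are IAO charges and the bond orders are of Wiberg's kind, in the IAO basis, at B3LYP-D3(BJ)/def2-SVP. Start at O5, next to the group that was swapped, and then go across to O3. In the optimised structure, O5-Si2 at the transition state of the 3-(trifluoromethyl)phenyl member, 1.92 Å, and O3-Si2, 1.91 Å, are about the same. For the other member, O5-Si2 at the transition state of the 2-furyl member, 1.92 Å, and O3-Si2, 1.91 Å, are about the same.

Where does each saddle point sit on its path? In the calculation, the transition state is central in both members.

Setting the pair side by side, distances and charges included, the two members are about the same in the O5-Si2 distance, the O3-Si2 distance, the charge on O5, the charge on O3 and the charge on Si2, all at the transition state.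

Then the end of the step: the reaction energy in electronic energy between the minima at the two ends of the path at ωB97M-V/def2-TZVP//B3LYP-D3(BJ)/def2-SVP in the gas phase for the 3-(trifluoromethyl)phenyl member, 1.3 kcal/mol, and that for the 2-furyl member, 1.1 kcal/mol, are about the same.

How far does the barrier hang on the method? The geometry method has a barrier of 6.5 kcal/mol in electronic energy above the minimum at the reactant end of the path at B3LYP-D3(BJ)/def2-SVP in the gas phase for the 3-(trifluoromethyl)phenyl member. Beside it stands a barrier of 5.7 kcal/mol in electronic energy above the minimum at the reactant end of the path at B3LYP-D3(BJ)/def2-SVP in the gas phase for the 2-furyl member.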